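The three-nitrogen chain of `C/[N:2]=[N+:5](\C)[N-:9]C(=O)C(F)(F)F` carries a different group on each end. N2 bears a methyl group and is doubly bonded to N5. N5 bears a second methyl group and the formal positive charge, and N9 bears the trifluoroacetyl group and the formal negative charge. The alkyne `[CH:6]#[C:1]COC` is terminal: C1 bears the methoxymethyl group, and C6 bears a hydrogen atom. The two ends of the chain bond to the two alkyne carbons, so a ring of three nitrogens and two carbons closes.

Two orientations are open. On path 2, N2 joins C1 and N9 joins C6: `C/[N:2]=[N+:5](\C)[N-:9]C(=O)C(F)(F)F.COC[C:1]#[CH:6]>>COC[C:1]1=[CH:6][N:9](C(=O)C(F)(F)F)[N:5](C)[N:2]1C`. On path 1, the pairing is swapped, with N2 joining C6 and N9 joining C1: `C/[N:2]=[N+:5](\C)[N-:9]C(=O)C(F)(F)F.COC[C:1]#[CH:6]>>COC[C:1]1=[CH:6][N:2](C)[N:5](C)[N:9]1C(=O)C(F)(F)F`. On either path N2-N5 drops to a single bond, and C1 and C6 stay joined by a double bond in the ring. The product `COC[C:1]1=[CH:6][N:9](C(=O)C(F)(F)F)[N:5](C)[N:2]1C` has the trifluoroacetyl group on the nitrogen bonded to C6, and `COC[C:1]1=[CH:6][N:2](C)[N:5](C)[N:9]1C(=O)C(F)(F)F` has it on the nitrogen bonded to C1.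

From these structures the forecaster reasoned that two effects would pull in opposite directions. It took N2 for the nucleophilic end, probably mistakenly, as that end is more likely N9, and so reasoned that on orbital grounds N2 would pair with the terminal carbon C6. The forecaster thought that this bias should be weak and should speak for path 1. The forecaster argued that path 1 would set the trifluoroacetyl group and the methoxymethyl group side by side on adjacent ring atoms. It reasoned that path 2 would send the small methyl-bearing N2 to C1 and the large trifluoroacetyl-bearing N9 to the open terminal carbon. The forecaster judged that the difference in group size would outweigh the orbital bias. The forecaster expected that path 2 would have the lower barrier.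

Energies are given in electronic energy at ωB97M-V/def2-TZVP//B3LYP-D3(BJ)/def2-SVP in the gas phase, unless something else is named, and a barrier is counted from the separated molecules. The blind forecast that path 2 would have the lower barrier does not hold: the barrier in electronic energy above the separated molecules at ωB97M-V/def2-TZVP//B3LYP-D3(BJ)/def2-SVP in the gas phase on path 1, 10.1 kcal/mol, and that on path 2, 11.1 kcal/mol, are about the same.

Each saddle point holds a ring of five reacting atoms, and the two new bonds to carbon describe its shape. The bond orders are of Wiberg's kind, in the IAO basis, at B3LYP-D3(BJ)/def2-SVP. Take path 2: N9-C6 at the transition state of path 2, 2.12 Å, is shorter than N2-C1, 2.16 Å. In terms of bond order, N2-C1 has covered 30% of the way to its product bond order at the transition state of path 2, and N9-C6 has covered 31% of the way to its product bond order. N9-C6 and N2-C1 are about equally far along at the transition state of path 2. Turning to path 1, N9-C1 at the transition state of path 1, 2.25 Å, is longer than N2-C6, 2.07 Å. Here the bond orders give a second measure: N2-C6 has covered 33% of the way to its product bond order at the transition state of path 1, and N9-C1 has covered 26% of the way to its product bond order. The transition state is early in both paths.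

Setting the two barriers side by side, the barrier in electronic energy above the separated molecules at ωB97M-V/def2-TZVP//B3LYP-D3(BJ)/def2-SVP in the gas phase of path 2 and that of path 1 lie 0.9 kcal/mol apart, which counts as about the same. For the choice of orientation, path 1 and path 2 lie too close to name a winner. Beyond the saddle points lie the two rings, and the reaction energy in electronic energy between the separate, relaxed molecules of the two sides at ωB97M-V/def2-TZVP//B3LYP-D3(BJ)/def2-SVP in the gas phase on path 1, -63.3 kcal/mol, and that on path 2, -64.2 kcal/mol, are about the same. One further comparison concerns the barriers themselves: the barrier in electronic energy above the separated molecules at B3LYP-D3(BJ)/def2-SVP in the gas phase on path 1, 3.5 kcal/mol, and that on path 2, 4.3 kcal/mol, are about the same.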